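The bonds we have to break sit in `O=[C:6]1[O:4][CH2:3][CH:9]=[CH:8][C@@H:5]1Cc1ccccc1`: C5-C6 and C3-O4. Let us walk round the drawn ring from the carbonyl carbon: C6, O4, C3, C9, C8, C5, and back to C6. The ring has six atoms and carries a benzyl group. That group stands on C5 and stays there. Cut C5-C6 and C3-O4, and C6 and O4 leave the ring as one unit, still joined to each other, with the carbonyl oxygen on C6.

The bonds to be made are double bonds along links already drawn: O4-C6 rises to a double bond, C5-C8 rises to a double bond, and C9-C3 rises to a double bond. In the same step, C8-C9 drops to a single bond. We write the whole step out for the E-alkene side as `O=[C:6]1[O:4][CH2:3][CH:9]=[CH:8][C@@H:5]1Cc1ccccc1>>O=[C:6]=[O:4].c1ccc(C/[CH:5]=[CH:8]/[CH:9]=[CH2:3])cc1`. There `O=C=O` departs, and the chain C3, C9, C8, C5 is now the diene `C=C/C=C/Cc1ccccc1`.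

Now the fork. The same two bonds break on the second path, drawn as `O=[C:6]1[O:4][CH2:3][CH:9]=[CH:8][C@H:5]1Cc1ccccc1>>O=[C:6]=[O:4].c1ccc(C/[CH:5]=[CH:8]\[CH:9]=[CH2:3])cc1`, from `O=[C:6]1[O:4][CH2:3][CH:9]=[CH:8][C@H:5]1Cc1ccccc1`, the ring with the other handedness at C5. The two drawn rings are mirror images, and either enantiomer can take either path. The second path's diene is `[CH2:3]=[CH:9]/[CH:8]=[CH:5]\Cc1ccccc1`. The two dienes differ at the C5-C8 double bond, and the paths take their names from it: the E-alkene path and the Z-alkene path.

For our bookkeeping of bond change, the bond orders are of Wiberg's kind, in the IAO basis, at B3LYP-D3(BJ)/def2-SVP. We put our questions on the board. How high is each barrier? Which path has the lower one? At each transition state, which of the two breaking bonds has moved further?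

We follow each path to its transition state and begin with the synchronicity, a single number for how evenly the two breaking bonds have moved. On the E-alkene path the calculation has a synchronicity of 0.74 at the E-alkene transition state. The Z-alkene path comes to a synchronicity of 0.69 at the Z-alkene transition state.

Now the heights. Unless something else is named, an energy here is an electronic energy at ωB97M-V/def2-TZVP on geometries from B3LYP-D3(BJ)/def2-SVP in the gas phase and a barrier is counted from the reactant at its lowest located minimum. On these terms, going from the Z-alkene path to the E-alkene path lowers the barrier in electronic energy above the reactant at its lowest located minimum at ωB97M-V/def2-TZVP//B3LYP-D3(BJ)/def2-SVP in the gas phase by 6.1 kcal/mol, from 50.5 kcal/mol to 44.4 kcal/mol. With both barriers on the board, the E-alkene path is favoured over the Z-alkene path, of the paths computed.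

We set the two transition states next to each other and ask where the breaking bonds stand. Side by side, the two paths are about the same in the mean share of their change in bond order that the two breaking bonds have made, the share of its change in bond order that C5-C6 has made and the share of its change in bond order that C3-O4 has made, all at the transition state. Each path also has its own account of those two bonds. At the E-alkene transition state, C5-C6 is less advanced than C3-O4. Likewise, at the Z-alkene transition state, C5-C6 is less advanced than C3-O4.

Where on the path does each transition state stand? The transition state is central in both paths.

From there we step out to the two ends of each reaction, the ring on one side and the separated molecules on the other. The reaction energy in electronic energy between the separate, relaxed molecules of the two sides at ωB97M-V/def2-TZVP//B3LYP-D3(BJ)/def2-SVP in the gas phase on the Z-alkene path, 1.4 kcal/mol, is higher than that on the E-alkene path, -0.1 kcal/mol.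

To finish the board, we write the barriers from the method that made the geometries beside those above, and the barrier in electronic energy above the reactant at its lowest located minimum at B3LYP-D3(BJ)/def2-SVP in the gas phase on the E-alkene path, 39.0 kcal/mol, is lower than that on the Z-alkene path, 44.9 kcal/mol.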